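`C=CC[N+:6](=[CH2:8])[O-:3].C[C:4]#[CH:2]`

The ring of reacting atoms at the saddle point has five members: C8, N6, O3, C4 and C2, in that order around it. Note to self, the whole reaction with its labels: `C=CC[N+:6](=[CH2:8])[O-:3].C[C:4]#[CH:2]>>C=CC[N:6]1[CH2:8][CH:2]=[C:4](C)[O:3]1`.

Left partner: a nitrone. N6 carries three things, an allyl group, C8 by a double bond and O3 by a single bond. C8 is a bare methylene end. As drawn, N6 has a formal plus charge and O3 a formal minus charge, so the chain C8, N6, O3 is a three-atom unit with a reactive atom at each end. Right partner: propyne. C2 is the terminal carbon and keeps its one hydrogen, C4 bears the methyl group, and C2-C4 is the triple bond.

Now read across the arrow. Nothing leaves: every atom on the left stands in the product, so this is a plain addition of one partner to the other. Two bonds form, C8-C2 and O3-C4. The labels fix the orientation: the methylene carbon goes to the terminal alkyne carbon, and the oxygen goes to the carbon with the methyl group. C8-N6 drops to a single bond. C2-C4 drops to a double bond. N6-O3 is drawn single on both sides, and both formal charges are gone in the product.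

The product is a ring of five atoms, N6, C8, C2, C4 and O3, with its one double bond between the two former alkyne carbons. C4 now holds the methyl group and the oxygen. C8 is a saturated methylene between nitrogen and carbon. The allyl group rides along on nitrogen, and its own carbon-carbon double bond plays no part in the drawn change.

No structure was relaxed in a solvent: each number there rests on single points at the gas-phase geometries and is set against the gas phase; energies are electronic, at B3LYP-D3(BJ)/def2-SVP, the barrier counted from the complex of the two partners; 0.5 kcal/mol or less counts as about the same.

The calculation finds a barrier of 14.6 kcal/mol in the gas phase.

In the conductor-like model acetonitrile raises the barrier by 1.9 kcal/mol and toluene raises it by 1.0 kcal/mol.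

In SMD acetonitrile raises the barrier by 1.3 kcal/mol and toluene raises it by 0.5 kcal/mol: the second counts as about the same as in the gas phase.

Between the conductor-like model and SMD the barrier differs most for acetonitrile: by 0.6 kcal/mol, SMD's being the lower.

Charges are IAO charges.

The labelled atoms are C8, N6 and O3 of the nitrone and C2 and C4 of propyne: C8-C2 and O3-C4 form, C8-N6 drops to a single bond, C2-C4 drops to a double bond, and N6-O3 stands single in both drawings.

The labelled atoms bear 0.17 e less charge, whatever its sign, at the transition state than at the reactant end of the path.

In every 100 steps computed alike whose labelled atoms bear over 0.10 e less charge, signs aside, at the transition state, acetonitrile in the conductor-like model lowers the barrier in 31, raises it in 33 and leaves it about the same in 36: this step belongs to the 33 with the higher barrier; in SMD acetonitrile raises this step's barrier.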